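At the reactant end of the path two separate molecules lie side by side, and every bond is still as drawn. One is `C=CC[N+:5](=[CH2:3])[O-:9]`, in which N5 bears a positive formal charge, an allyl group, a double bond to the methylene carbon C3 and a single bond to O9, which bears the negative formal charge. The other is `C[C:4](C(F)(F)F)=[CH2:1]`, an alkene whose carbon C4 holds a methyl group and a trifluoromethyl group, while C1 is a plain methylene end. The product is `C=CC[N:5]1[CH2:3][C@:4](C)(C(F)(F)F)[CH2:1][O:9]1`, a saturated ring of five atoms in which N5 and O9 are neighbours.

Reading the two drawings against each other gives the list of changes. C3-C4 forms, and O9-C1 forms. C3-N5 drops to a single bond, and C4-C1 drops to a single bond as well. The allyl group on N5 keeps its own double bond and takes no part. At the transition state the reacting atoms C3, N5, O9, C1 and C4 make up a ring of five atoms, and the arrangement is endo. Endo and exo go by the alkene's methyl group here, and not by its trifluoromethyl group.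

What is open? Where on the path does the transition state lie? How do the two new bonds stand relative to each other there? Does the path run through in a single stage or in several? And how high is the climb?

Two conventions are needed to follow the path. On the energies, what follows is electronic energy at B3LYP-D3(BJ)/def2-SVP in the gas phase wherever nothing else is named, with each barrier counted from the complex of the two partners. On the bonding, the charges are IAO charges and the bond orders are of Wiberg's kind, in the IAO basis.

The place to look now is the pair of gaps that must close, one between C3 and the fully substituted C4, the other between O9 and the methylene C1. In the calculation, at 49% of the stretch of the path in which the bonds change the electronic energy at B3LYP-D3(BJ)/def2-SVP in the gas phase is 14.6 kcal/mol above the complex of the two partners, with C3-C4 at 2.21 Å (bond order 0.35), O9-C1 at 2.07 Å (0.37).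

That brings up the question of the top of the path. The optimised saddle point answers it: the transition state lies at 53% of the stretch of the path in which the bonds change. As for its character, judged by how far the bond changes have come, the transition state is central.

Next comes the question of the two new bonds at that saddle point. According to the computed bond orders, O9-C1 and C3-C4 are about equally far along at the transition state. The same question can be put along the whole path, by asking where each bond reaches its midpoint. For the carbon-carbon bond, C3-C4 is half changed at 59% of the stretch of the path in which the bonds change. For the carbon-oxygen bond, O9-C1 is half changed at 59% of that stretch. On the shape of the profile, the path has a single stage.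

Beyond the saddle point the thing to watch is again the same two contacts, now on the product side of the path, where the ring of the product is taking its final form. Here at 75% of the stretch of the path in which the bonds change the electronic energy at B3LYP-D3(BJ)/def2-SVP in the gas phase is 6.7 kcal/mol above the complex of the two partners, with C3-C4 at 1.88 Å (bond order 0.72), O9-C1 at 1.80 Å (0.71).

What remains is the height of the climb, which matters to anyone who wants to run this cycloaddition. The path itself has a barrier in electronic energy above the complex of the two partners at B3LYP-D3(BJ)/def2-SVP in the gas phase that comes to 14.8 kcal/mol. A second energy evaluation on the same geometries yields a barrier in electronic energy above the complex of the two partners at ωB97M-V/def2-TZVP//B3LYP-D3(BJ)/def2-SVP in the gas phase that comes to 18.6 kcal/mol.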